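Given the step `O=[C:8]=[CH:2]Cl.COC(C[CH:4]=[O:7])OC>>COC(C[C@@H:4]1[C@@H:2](Cl)[C:8](=O)[O:7]1)OC`, which bonds change, what is its barrier in two kinds of calculation, how does this step stand in its class, and what allowance belongs to a next step of that class?

In `O=[C:8]=[CH:2]Cl`, the carbon C2 bears a chlorine atom and a hydrogen and is doubly bonded to C8, and C8 carries a terminal oxygen atom by a second double bond. In `COC(C[CH:4]=[O:7])OC`, the aldehyde carbon C4 bears a hydrogen, is doubly bonded to O7 and is joined to a methylene group. Next along that chain stands a carbon with a hydrogen and two methoxy groups, two bonds away from C4. The step drawn here, read from left to right, is a [2+2] cycloaddition of a ketene with a carbonyl compound to a beta-lactone.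

Two bonds form between the two molecules: C2-C4 and C8-O7. Of these four atoms, C2 and C8 come from the ketene, while C4 and O7 come from the aldehyde. The C2-C8 bond drops to a single bond, and the C4-O7 bond drops to a single bond. The carbon-chlorine bond, the terminal oxygen on C8 and the two methoxy groups stay as drawn.

New in `COC(C[C@@H:4]1[C@@H:2](Cl)[C:8](=O)[O:7]1)OC` is a four-membered ring that runs from C2 to C4, on to O7, on to C8 and back to C2. C8 is now the lactone carbonyl carbon, bonded to the ring oxygen O7. C2 is a ring carbon bearing chlorine and hydrogen, and C4 is a ring carbon bearing hydrogen and the chain with the two methoxy groups. Both C2 and C4 are drawn with a defined configuration.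

Counted from the separated molecules: electronic energies, gas phase, geometries from B3LYP-D3(BJ)/def2-SVP throughout. This step's barrier is 10.1 kcal/mol at B3LYP-D3(BJ)/def2-SVP and 15.9 kcal/mol at ωB97M-V/def2-TZVP: it moves by +5.8 kcal/mol. That move has a median of +4.8 kcal/mol in its class (357 steps computed alike) and runs from +3.5 kcal/mol to +6.6 kcal/mol in eight of ten: this step lies inside that span. In eight of ten or more of these steps the class's median, added to the barrier at B3LYP-D3(BJ)/def2-SVP, gave the barrier at ωB97M-V/def2-TZVP to within 1.8 kcal/mol: on a next step of the class computed alike allow for that much. This step's own sum, 14.9 kcal/mol, misses its barrier at ωB97M-V/def2-TZVP by 1.0 kcal/mol: within the allowance.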